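`N[C:1](=[O:3])[C:7](O)(O)[C:6](=O)O`

Ring of four reacting atoms at the saddle point, C1, O3, C6 and C7, in this reaction: `N[C:1](=[O:3])[C:7](O)(O)[C:6](=O)O>>N[C:1]([O:3][C:6](=O)O)=[C:7](O)O`. A carbon-oxygen bond forms, a carbon-carbon bond breaks, a carbon-carbon single bond becomes a double bond and a carbon-oxygen double bond becomes a single bond: this pattern the step shares with the other members of its class, steps that start from one molecule, all from two public data sets, all recomputed at one level. The class takes in which changing bonds share an atom and leaves out all else in a structure; in size the members go up to 10 non-hydrogen atoms.

Reactant, for my own reference: one neutral molecule built on a chain of three carbons, with no formal charge anywhere. C1 is the amide carbon: it carries the unsubstituted amino group, a double bond to O3 and a single bond to C7. C7, the middle carbon, carries two hydroxyl groups and has single bonds to C1 and C6. C6 is the carboxylic acid carbon, with its carbonyl oxygen and its hydroxyl group. None of these three carbons bears a hydrogen. The whole change runs through O3 and the carbon chain. C6-O3 forms and C7-C6 breaks. C7-C1 rises to a double bond and C1-O3 drops to a single bond. New in the product: O3 is now a bridge between C1 and C6, and C1 and C7 share a carbon-carbon double bond, with the amino group and O3 on C1 and two hydroxyl groups on C7.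

In this class one molecule passes through the saddle point; level, geometries and harmonic frequencies: B3LYP-D3(BJ)/def2-SVP, gas phase; both barriers count from the minimum at the reactant end of the path. To the electronic barrier is added the change in zero-point energy, the energy that a molecule's vibrations keep even at absolute zero. -2.2 kcal/mol: that is the correction of this step, whose barrier is 72.1 kcal/mol in electronic energy and 69.9 kcal/mol with zero-point energy. -2.4 kcal/mol is the median correction over 244 of the class's steps, and -3.3 kcal/mol to -1.3 kcal/mol holds four in five of them; the step told here lies inside that range. With 2.4 kcal/mol taken off, the electronic barrier met the barrier with zero-point energy within 1.1 kcal/mol in at least four of five counted steps; the same serves for a further step of the class. 72.1 kcal/mol less 2.4 kcal/mol leaves 69.7 kcal/mol; computed: 69.9 kcal/mol; the gap, 0.2 kcal/mol, lies inside the margin.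

How often such an estimate holds was counted on some computed cases of the class; for further cases it may hold less often.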